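Let us read the two drawings before anything else. One reactant is `C=[C:9]=[CH2:2]`, three carbons with two cumulated double bonds; C9 is the central carbon and C2 a methylene end. The other is `C[N:8](O)[C:6]#N`: N8 bears a methyl group, a hydroxyl group and the cyano carbon C6. In the product `C=[C:9]([CH2:2][C:6]#N)[N:8](C)O` N8 sits on C9, and the cyano group sits on C2. So C2-C6 forms, N8-C9 forms, and N8-C6 breaks, while C9-C2 drops to a single bond. The second double bond of the three-carbon unit is drawn unchanged in the product.

What would one say without numbers? The forecaster reasoned that a single bond adding across a double bond, with no metal or acid to help, should cost a great deal. It thought that the lone pair on N8 and the neighbouring hydroxyl group could ease this somewhat. The forecaster pictured the migrating cyano group as sitting between its two partners, and it expected the bond to N8 to be much stretched while the new bond to C2 would still be long. The forecaster concluded that N8-C6 should be further along than C2-C6 at the saddle point.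

The RGD1 data set gives the saddle point and the energies: electronic energies at B3LYP-D3/TZVP in the gas phase, each side as the set optimised it, each molecule on its own. Ours, on the set's geometries, are the bond orders (Wiberg, IAO basis) and the IAO charges, at B3LYP-D3(BJ)/def2-SVP. The set assigned the saddle point to this reaction with a trained classifier, and it reports no path followed from it at a DFT level.

At the saddle point the reacting atoms C2, C6, N8 and C9 form a ring of four atoms. The optimised structure has C2-C6 at 1.85 Å and N8-C9 at 2.09 Å and N8-C6 at 1.50 Å at the transition state. On the new carbon-carbon contact: the forecast of 2.10 Å for C2-C6 is 0.25 Å longer than the calculated value. The forecast of 1.90 Å for N8-C6 is 0.40 Å longer than the calculated value.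

How far has each bond come? In bond orders we find C2-C6 with a bond order of 0.52, N8-C9 with a bond order of 0.35 and N8-C6 with a bond order of 0.88. Expressed as shares, C2-C6 has made 50% of its change in bond order, and N8-C6 has made 27% of its change in bond order. Now these two bonds against each other. The blind forecast that N8-C6 would be further along than C2-C6 at the transition state has the numbers leaning against it: they put C2-C6 ahead, though not by enough on every measure for a firm call. Over all three bonds, the three forming and breaking bonds have made 36% of their change in bond order on average at the transition state, and the saddle point is early.

Only now the energies. The calculation gives a barrier above the separate reactants that comes to 44.2 kcal/mol. As for the height, the blind forecast of 57.0 kcal/mol for the barrier lies 12.8 kcal/mol over the calculated value. Between the two sides we have a -42.3 kcal/mol reaction energy. For the way back there is an 86.4 kcal/mol reverse barrier above the product.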